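What could the forecaster see, and what could it not? It had the structures, the bonds that change, the level, the medium and the question asked. It had no number of the calculation: no energy, no distance, no charge. The step as drawn is `O=C(C(F)(F)F)/[CH:9]=[CH:6]/[CH2:8][S:3][C:2]#[N:5]>>O=C(C(F)(F)F)[C@H:9]([N:5]=[C:2]=[S:3])[CH:6]=[CH2:8]`.

As drawn, from left to right, this step is a [3,3]-sigmatropic rearrangement of an allylic cyanate or thiocyanate to an isocyanate or isothiocyanate.

What can be read off the drawing? In the reactant, S3 is joined to the methylene carbon C8 and to C2 of the cyano group, and N5 stands at the end of that group. C8 is joined to C6, C6 is double-bonded to C9, and C9 carries the carbonyl group that bears the trifluoromethyl group. N5-C9 forms and S3-C8 breaks. In the same step C8-C6 rises to a double bond, C6-C9 drops to a single bond, C2-S3 rises to a double bond, and N5-C2 drops from a triple to a double bond. The reacting atoms N5, C2, S3, C8, C6 and C9 form a ring of six atoms at the transition state, and on the path in question the carbonyl group is s-cis to the reacting double bond C6-C9.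

What did the forecaster make of this? The forecaster reasoned, mistakenly, that the trifluoromethyl ketone should make C9 strongly electrophilic, when the electrophilic end of the enone's double bond is in fact the β carbon, C6. It reasoned that N5 would be the nucleophilic end of the thiocyanate and, on that view of C9, would be attracted to the carbon it must bond to. That supposed attraction should lower the barrier and pull the forming bond shorter at the transition state. The forecaster argued that the product would give up the conjugation of the enone, so the reaction should be less downhill and the transition state should not be very early. The forecaster pictured a boat-like path and expected an eclipsing penalty from it. That penalty should add to the barrier. The forecaster guessed one figure for the barrier and one distance for each of the two bonds, with S3-C8 expected to be clearly stretched. The forecaster concluded that both partial bonds would be about equally far along and that the transition state would be central.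

Now the tests, one at a time. Does a true saddle point connect the two ends? The optimised structure has a single imaginary frequency of 242i cm-1. Along the route through it, the path has a single stage.

How high is the climb? The answer needs a convention: what follows is electronic energy at ωB97M-V/def2-TZVP on geometries from B3LYP-D3(BJ)/def2-SVP in the gas phase, with each barrier counted from the reactant at its lowest located minimum, wherever nothing else is named. One set of structures, the saddle point and the minima on both sides as optimised at B3LYP-D3(BJ)/def2-SVP, gives a barrier in electronic energy above the reactant at its lowest located minimum in the gas phase of 20.3 kcal/mol at B3LYP-D3(BJ)/def2-SVP, 22.6 kcal/mol at B3LYP-D3(BJ)/def2-TZVP, 28.1 kcal/mol at M06-2X/6-311+G(d,p), 28.2 kcal/mol at ωB97X-D/def2-SVP and 30.0 kcal/mol at ωB97M-V/def2-TZVP. The blind forecast of 28.0 kcal/mol for the barrier in electronic energy above the reactant at its lowest located minimum at ωB97M-V/def2-TZVP//B3LYP-D3(BJ)/def2-SVP in the gas phase lies 2.0 kcal/mol under the calculated value and counts as a hit.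

What separates the two ends of the path? The calculation also returns a reaction energy of 1.7 kcal/mol in electronic energy between the reactant and the product, each at its lowest located minimum at ωB97M-V/def2-TZVP//B3LYP-D3(BJ)/def2-SVP in the gas phase.

Next, the distances, and the new bond comes up for inspection. The product end has N5-C9 at 1.44 Å at the product end of the path, and the saddle point has N5-C9 at 2.08 Å at the transition state. The forecast of 2.15 Å for N5-C9 is 0.07 Å longer than the calculated value and counts as a hit.

What of the bond that breaks? The reactant has S3-C8 at 1.87 Å at the reactant end of the path, and the saddle point has S3-C8 at 2.72 Å at the transition state. The forecast of 2.45 Å for S3-C8 is 0.27 Å shorter than the calculated value.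

How much bonding survives at the saddle point? That measure comes with its own definition: charges are IAO charges and bond orders are Wiberg bond orders in the IAO basis, at B3LYP-D3(BJ)/def2-SVP. The saddle point has a bond order of 0.33 for N5-C9 at the transition state and a bond order of 0.25 for S3-C8. Around the rest of the ring it has a bond order of 1.60 for C2-S3 and a bond order of 1.60 for C8-C6, with a bond order of 2.32 for N5-C2 and a bond order of 1.34 for C6-C9 beside them.

What happens to the charge on the two atoms of the breaking bond? The calculation has 0.25 e on S3 at the reactant end of the path and 0.04 e on S3 at the transition state. For the carbon it has -0.30 e on C8 at the reactant end of the path and -0.20 e on C8 at the transition state.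

Which motion carries the system over the saddle point? N5-C9 makes up 65% of the stretching of the two forming and breaking bonds in the imaginary mode, and S3-C8 makes up 35% of the stretching of the two forming and breaking bonds in the imaginary mode.

One question remains: how far has each bond come? N5-C9 has made 34% of its change in bond order at the transition state. S3-C8 has made 73% of its change in bond order. That puts S3-C8 ahead of N5-C9, contrary to the forecast that both bonds would be about equally far along. On average the two forming and breaking bonds stand at 54% of their change in bond order. As for where the saddle point stands on the path, the blind forecast that the transition state would be central holds: this is a central transition state.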